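Two bonds have to be made in `[CH:8]#[N+:5][O-:6].C[C:4](c1ncco1)=[S:3]>>C[C@@:4]1(c2ncco2)[O:6][N:5]=[CH:8][S:3]1`: C8-S3 and O6-C4. Nothing is drawn as breaking outright: C8-N5 goes from triple to double, S3-C4 drops to a single bond, and N5-O6 is drawn single on both sides. The product ring holds five atoms: C4, O6, N5, C8 and S3.

Now the one change. In the second member, a bromo group replaces the hydrogen on C8, giving `[O-:6][N+:5]#[C:8]Br`, and the partner `C[C:4](=[S:3])c1ncco1` stays as it was. The varied group stands on C8 itself, an atom that takes on a new bond in this step. Neither atom of the other new bond, O6-C4, carries it.

A sceptic wants three things settled before saying anything about this group. Does it touch the barrier at all, and by how much? What do the bonds and charges look like at each transition state? And where does each reaction end?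

The barrier comes first, and a word on the counting has to precede it: barriers are counted from the separated molecules; unless something else is named they are given in electronic energy, in the gas phase, at ωB97M-V/def2-TZVP//B3LYP-D3(BJ)/def2-SVP. On that footing, going from the hydrogen member to the bromo member lowers the barrier in electronic energy above the separated molecules at ωB97M-V/def2-TZVP//B3LYP-D3(BJ)/def2-SVP in the gas phase by 1.7 kcal/mol, from 5.9 kcal/mol to 4.2 kcal/mol.

One difference in energy says nothing yet about the structures at the saddle points. To look at those, one has to know what the terms mean: bond orders are Wiberg bond orders in the IAO basis and charges are IAO charges, at B3LYP-D3(BJ)/def2-SVP. Where on the path do the two transition states lie? The transition state is early in both members.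

How far has C8-S3, on the carbon that carries the group, come in each member, and how far has O6-C4? How evenly do the two move, and what do C8, O6 and C4 carry? In the calculation, the two members are about the same in the mean share of their change in bond order that the two forming bonds have made, the charge on C8, the charge on O6, the charge on C4 and the synchronicity, all at the transition state.

S3 is the reacting atom still to be checked. The hydrogen member shows a charge of -0.02 e on S3 at the transition state of the hydrogen member, and the bromo member shows a charge of 0.00 e on S3 at the transition state of the bromo member.

Where does each reaction end? Setting the products against their starting molecules, the reaction energy in electronic energy between the separate, relaxed molecules of the two sides at ωB97M-V/def2-TZVP//B3LYP-D3(BJ)/def2-SVP in the gas phase for the hydrogen member, -43.5 kcal/mol, is higher than that for the bromo member, -50.1 kcal/mol.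

One question remains: how does the barrier look with the method used for the geometries? The barrier in electronic energy above the separated molecules at B3LYP-D3(BJ)/def2-SVP in the gas phase for the bromo member, -0.6 kcal/mol, is lower than that for the hydrogen member, 1.5 kcal/mol.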